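`C/[N+:4]([CH2-:5])=[CH:7]\[C:6](C)=O.c1cc([C:1]#[CH:2])ccn1`

Two bonds have to be made in this step, C7-C1 and C5-C2, and nothing has to be broken outright, as the drawing of the reaction makes plain: `C/[N+:4]([CH2-:5])=[CH:7]\[C:6](C)=O.c1cc([C:1]#[CH:2])ccn1>>C[N:4]1[CH2:5][CH:2]=[C:1](c2ccncc2)[C@@H:7]1[C:6](C)=O`. As drawn, from left to right, this step is a 1,3-dipolar cycloaddition of an azomethine ylide to an alkyne. What I want from a calculation is a plain account of the route between these two drawings.

Start with the azomethine ylide `[CH2-:5]/[N+:4](C)=[CH:7]/[C:6](C)=O`. N4 carries a methyl group and the positive charge, C5 is a methylene end with the negative charge, and C7 holds one hydrogen and the acetyl group, attached through C6. The alkyne `[CH:2]#[C:1]c1ccncc1` is terminal: C2 carries the hydrogen, and C1 carries the pyridine ring at the position opposite the ring nitrogen. The drawing joins C5 to C2 and C7 to C1, so a ring closes through N4. The product `C[C:6](=O)[C@H:7]1[C:1](c2ccncc2)=[CH:2][CH2:5][N:4]1C` holds a five-membered ring with one nitrogen in it. C1-C2 is a triple bond in the alkyne and a double bond in that ring, N4-C7 goes from a double bond to a single bond, and C7 is a stereocentre as drawn.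

Unless something else is named, an energy here is an electronic energy at B3LYP-D3(BJ)/def2-SVP in the gas phase, and a barrier is counted from the complex of the two partners. Bond orders are Wiberg bond orders in the IAO basis.

Where on the path does the transition state lie? 22% of the stretch of the path in which the bonds change lies before the transition state. How much of the bond change has been done there? The two forming bonds have made 20% of their change in bond order at the transition state, on average: by that measure (under 40% early, over 60% late) it is early; where it lies on the way, in per cent of the stretch, is another measure. How high is that hurdle? The calculation gives a barrier of 4.9 kcal/mol above the complex of the two partners, in electronic energy at B3LYP-D3(BJ)/def2-SVP in the gas phase. Beside it stands a barrier of 7.7 kcal/mol above the complex of the two partners, in electronic energy at ωB97M-V/def2-TZVP//B3LYP-D3(BJ)/def2-SVP in the gas phase. Which of the two new bonds has come further at that point? At the transition state, C7-C1 is less advanced than C5-C2.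

Watch C5 and C2 at the methylene end of the ylide, and C7 and C1 at the acetyl end. 25% into the stretch of the path in which the bonds change, the electronic energy at B3LYP-D3(BJ)/def2-SVP in the gas phase stands at 4.8 kcal/mol above the complex of the two partners; C7-C1 is 2.73 Å long (bond order 0.14), C5-C2 is 2.19 Å long (0.35). Do the two bonds change together or one after the other? Along the path C5-C2 changes before C7-C1.

Then watch C7 and C1 again, with C5 and C2 beside them. 98% into the stretch of the path in which the bonds change, the electronic energy at B3LYP-D3(BJ)/def2-SVP in the gas phase stands at 44.9 kcal/mol below the complex of the two partners; C7-C1 is 1.62 Å long (bond order 0.90), C5-C2 is 1.53 Å long (1.00). The point at 98% of that stretch is not the path's end: its energy stands 16.1 kcal/mol above the minimum at the product end of the path. The step has a reaction energy between the minima at the two ends of the path, in electronic energy at B3LYP-D3(BJ)/def2-SVP in the gas phase that comes to -61.0 kcal/mol.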